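Draw the two reactions side by side and start with what the structures show. `C[C:3]#[N+:2][S-:1]` brings a chain of three atoms, S1, N2 and C3, with a methyl group on C3. The other partner is a six-membered ring ketone, `C[C:7]1=[CH:5]CCCC1=O` in one reaction and `CO[C:7]1=[CH:5]CCCC1=O` in the other. Its double bond runs between C5, which carries a hydrogen, and C7, which stands next to the carbonyl carbon. C3-C5 and S1-C7 are the new bonds, a five-membered ring closes, N2-C3 drops to a double bond, and C5-C7 drops to a single bond.

The one difference is the group on C7: a methyl group in the methyl member, and in the methoxy member a methoxy group joined through its oxygen. The change therefore sits directly on an atom that gains a bond, and one atom away from C5, the carbon at the end of the other new bond.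

That leaves plain questions for anyone planning this ring closure. What does the swap do to the barrier? How far have the new bonds come at the transition state, and how evenly? Where does the charge on the reacting atoms end up?

For the energies, unless something else is named, an energy here is an electronic energy at ωB97M-V/def2-TZVP on geometries from B3LYP-D3(BJ)/def2-SVP in the gas phase, and a barrier is counted from the separated molecules. In the calculation, going from the methyl member to the methoxy member lowers the barrier in electronic energy above the separated molecules at ωB97M-V/def2-TZVP//B3LYP-D3(BJ)/def2-SVP in the gas phase by 2.5 kcal/mol, from 9.1 kcal/mol to 6.6 kcal/mol.

Now the two transition states. Charges are IAO charges and bond orders are Wiberg bond orders in the IAO basis, at B3LYP-D3(BJ)/def2-SVP. How far have C3-C5 and S1-C7 come? The transition state is early in both members. Setting the two members side by side, the mean share of their change in bond order that the two forming bonds have made at the transition state of the methoxy member, 20%, is smaller than that at the transition state of the methyl member, 26%. How evenly do the two new bonds change? The synchronicity at the transition state of the methoxy member, 0.63, is smaller than that at the transition state of the methyl member, 0.79. And where does the step end? The reaction energy in electronic energy between the separate, relaxed molecules of the two sides at ωB97M-V/def2-TZVP//B3LYP-D3(BJ)/def2-SVP in the gas phase for the methyl member, -45.6 kcal/mol, and that for the methoxy member, -45.9 kcal/mol, are about the same.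

Next, the charges, beginning at C7, the atom that carries the group: the charge on C7 at the transition state of the methoxy member, 0.17 e, is more positive than that at the transition state of the methyl member, -0.01 e. Moving to C5, the charge on C5 at the transition state of the methyl member, -0.14 e, is more positive than that at the transition state of the methoxy member, -0.18 e. At C3, the charge on C3 at the transition state of the methyl member, 0.12 e, and that at the transition state of the methoxy member, 0.13 e, are about the same. At S1, the sulfur that is bonding to C7, the charge on S1 at the transition state of the methyl member, 0.02 e, is more positive than that at the transition state of the methoxy member, -0.05 e.

Which of these charges goes with the barrier in this pair?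

In this pair the lower barrier in electronic energy above the separated molecules at ωB97M-V/def2-TZVP//B3LYP-D3(BJ)/def2-SVP in the gas phase goes with the more negative charge on S1 at the transition state.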